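To the forecaster the first thought was that nothing in the groups of `[N:8]#[C:1][C@H]1[CH2:7][N:6]=[CH:3]N1` would help this step along. The reactant is a five-membered ring that holds two nitrogen atoms and carries a cyano group on the carbon next to the methylene C7. The product `C1#[N+][N-][C@@H]2C[C@H]1N2` is bicyclic, and the labelled reaction reads `N1[C@@H]([C:1]#[N:8])[CH2:7][N:6]=[CH:3]1>>N1[C@H]2[C:1]#[N+:8][N-:6][C@@H:3]1[CH2:7]2`. Three bonds change as drawn. N8-N6 forms between the nitrogen of the cyano group and the ring nitrogen. C7-C3 forms between the methylene carbon and the carbon that is drawn with a double bond to N6. C7-N6 breaks, so the methylene carbon moves from nitrogen to carbon. N6-C3 drops to a single bond. In the product N8 bears a formal positive charge and N6 a formal negative one.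

The forecaster reasoned that the nitrogen of a cyano group should be a poor partner for attack on another nitrogen. It reasoned that the migrating methylene would have no substituent to stabilise it. The forecaster pictured a product in which a linear triple bond would be forced to bend at C1 and N8 inside a small bicyclic frame. The forecaster concluded that the step should cost a great deal of energy, and that the transition state should therefore look like the product. The forecaster held that the bonding changes would all come in one drastic event, so the barrier was expected to lie beyond thermal reach. For the geometry the forecaster argued that C7-C3 should already have closed a good part of its distance. It expected N8-N6 to be the tighter of the two contacts, since it thought that the cyano nitrogen would have to bend toward N6 for the shift to start.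

The calculation locates a saddle point whose reacting atoms form a ring of seven atoms. Its geometry shows 1.34 Å for N8-N6 and 2.08 Å for C7-C3 and 2.08 Å for C7-N6 at the transition state. For reference, the calculation gives N8-N6 at 1.25 Å at the product end of the path and C7-C3 at 1.57 Å. On the starting side it gives C7-N6 at 1.46 Å at the reactant end of the path. A word on terms is needed for what comes next: by bond order is meant the Wiberg bond order in the IAO basis, by charge the IAO charge, at B3LYP-D3(BJ)/def2-SVP. The calculation then gives an N8-N6 bond order of 1.31 at the transition state and a C7-C3 bond order of 0.45. For the bond that opens it gives a C7-N6 bond order of 0.32. Expressed as progress, N8-N6 has made 77% of its change in bond order, and C7-C3 has made 46% of its change in bond order. For the third bond, C7-N6 has made 70% of its change in bond order. As for the course of the path, along the path the bonds change in one stage, and along the path C7-C3 lags behind N8-N6. The motion across the saddle point has a single imaginary frequency of 728i cm-1, and of the stretching of the three forming and breaking bonds in the imaginary mode, C7-N6 makes up 60%.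

The question of height comes next, and its convention is this: the level is ωB97M-V/def2-TZVP//B3LYP-D3(BJ)/def2-SVP in the gas phase and the energies are given in electronic energy, unless something else is named; a barrier is counted from the minimum at the reactant end of the path. The calculation gives a barrier of 145.8 kcal/mol in electronic energy above the minimum at the reactant end of the path at ωB97M-V/def2-TZVP//B3LYP-D3(BJ)/def2-SVP in the gas phase. For the whole step it gives a reaction energy of 110.9 kcal/mol in electronic energy between the minima at the two ends of the path at ωB97M-V/def2-TZVP//B3LYP-D3(BJ)/def2-SVP in the gas phase.

The guesses can now be taken one at a time. On the height of the saddle point, the blind forecast of 85.0 kcal/mol for the barrier in electronic energy above the minimum at the reactant end of the path at ωB97M-V/def2-TZVP//B3LYP-D3(BJ)/def2-SVP in the gas phase came out 60.8 kcal/mol too low. On where the saddle point lies along the path, the blind forecast that the transition state would be late holds: the transition state is late. On the nitrogen-nitrogen contact, the blind forecast of 1.75 Å for N8-N6 at the transition state came out 0.41 Å too long. On the carbon-carbon contact, the forecast of 2.05 Å for C7-C3 came out 0.03 Å too short, which counts as a hit.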